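On seeing `CCC(O)(O)[C@@H](C)OO` and `CC[C@@H](C)C(O)(O)OO` side by side, the forecaster thought of a double shift across one carbon pair. The labelled reaction is `C[CH2:4][C:1](O)(O)[C@@H:3](C)[O:2]O>>C[CH2:4][C@@H:3](C)[C:1](O)(O)[O:2]O`. The ethyl carbon C4 is bonded to C1 in the reactant and to C3 in the product. The hydroperoxy oxygen O2 is bonded to C3 in the reactant and to C1 in the product. No hydrogen moves between the drawn structures, and the bond that joins C1 and C3 is drawn single on both sides. The reacting atoms C1, C3, C4 and O2 form a ring of four atoms at the transition state.

The forecaster reasoned that the two migrating groups would have to cross over one another around a carbon-carbon bond that stays intact. It reasoned that barriers of such exchanges should in general be very high. The substituents were expected to moderate this. The forecaster argued that C1 could carry some positive character through its two hydroxyl groups while its bond to O2 was still incomplete. It reasoned that C3 would be left short of electrons by the departing oxygen, and that the incoming C4 could relieve this. The hydroperoxy oxygen was expected to migrate reasonably well, since the forecaster thought the weak oxygen-oxygen bond behind it should polarize it. The forecaster concluded that the barrier should lie in the range of such double shifts, brought down by the two hydroxyl groups. The product was expected to be the more stable side, and the forecaster inferred that this should place the transition state near the middle of the path. Both new bonds were expected to be stretched but partly made there.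

The geometry comes before any energy. For the carbon-carbon bond that is made, the optimised saddle point has a C3-C4 distance of 2.17 Å at the transition state, against a C3-C4 distance of 1.54 Å at the product end of the path. The blind forecast of 2.15 Å for C3-C4 at the transition state was 0.02 Å too short, which counts as a hit. The carbon-oxygen bond that is made is the next to ask about: the same structure shows a C1-O2 distance of 2.48 Å, and the path ends with a C1-O2 distance of 1.47 Å at the product end of the path. On this second distance, the blind forecast of 2.00 Å for C1-O2 at the transition state was 0.48 Å too short. The two bonds that are given up stand at a C1-C4 distance of 2.10 Å and a C3-O2 distance of 2.19 Å. The saddle point carries a single imaginary frequency of 700i cm-1.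

For the energies a convention is needed: the level is ωB97M-V/def2-TZVP//B3LYP-D3(BJ)/def2-SVP in the gas phase and the energies are given in electronic energy, unless something else is named; a barrier is counted from the minimum at the reactant end of the path. The climb from `CCC(O)(O)[C@@H](C)OO` comes out as a barrier of 84.5 kcal/mol in electronic energy above the minimum at the reactant end of the path at ωB97M-V/def2-TZVP//B3LYP-D3(BJ)/def2-SVP in the gas phase. As to its height, the blind forecast of 42.0 kcal/mol for the barrier in electronic energy above the minimum at the reactant end of the path at ωB97M-V/def2-TZVP//B3LYP-D3(BJ)/def2-SVP in the gas phase was 42.5 kcal/mol too low.

What remains is where on the path the saddle point lies. For the electronic measures, charges are IAO charges and bond orders are Wiberg bond orders in the IAO basis, at B3LYP-D3(BJ)/def2-SVP. Of the bonds that are made, C3-C4 has made 37% of its change in bond order at the transition state, and C1-O2 has made 2% of its change in bond order. Of the bonds that are given up, C1-C4 has made 65% of its change in bond order, and C3-O2 has made 76% of its change in bond order. Over the whole set, the four forming and breaking bonds have made 45% of their change in bond order on average. Concerning the position of the saddle point, the blind forecast that the transition state would be central holds: the saddle point is central.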